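`Fc1cccc([C@:2]23O[C@H:7]([CH:6]=[CH:1]2)[C:4](C(F)(F)F)=[C:9]3C(F)(F)F)c1>>Fc1cccc(-[c:2]2o[cH:7][cH:6][cH:1]2)c1.FC(F)(F)[C:4]#[C:9]C(F)(F)F`

`FC(F)(F)[C:4]1=[C:9](C(F)(F)F)[C@@:2]2(C3CC3)O[C@@H:7]1[CH:6]=[CH:1]2>>FC(F)(F)[C:4]#[C:9]C(F)(F)F.C1CC1[c:2]1o[cH:7][cH:6][cH:1]1`

The pair shown is made of two reactions of a single class: from left to right as drawn, a retro-Diels-Alder loss of an alkyne from a 7-oxanorbornadiene to a furan each time.

The single change between the two structures lies on C2: the 3-fluorophenyl member bears a 3-fluorophenyl group there, the cyclopropyl member a cyclopropyl group. The left-hand side of each reaction is one molecule, a bridged bicyclic ether. Its bridgehead atoms are C2 and C7, joined through the bridging oxygen and through two carbon bridges: one of C1 and C6, linked by a double bond, and one of C9 and C4, linked by a double bond, with a trifluoromethyl group on each of these last two atoms. The right-hand side of each reaction is two separate molecules: a furan, whose ring holds C2, C1, C6, C7 and the oxygen, and an alkyne made of C4, C9 and their trifluoromethyl groups. The bonds C2-C9 and C7-C4 are gone on the right-hand side. C2-C1 and C6-C7 are single bonds on the left-hand side and double bonds on the right-hand side, C1-C6 drops to a single bond, and C4-C9 rises to a triple bond. The varied group sits directly on C2, an atom whose bonds change, on both sides. On the left-hand side, C2 is one end of the lost bond C2-C9, and C9 stands two bonds from the group. On the right-hand side, the group stands on the furan carbon next to the oxygen, and the alkyne holds no part of it.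

The four reaction energies are electronic energies, computed at B3LYP-D3(BJ)/def2-SVP; either member's reaction energy is a difference between the separate, relaxed molecules of the two sides: right-hand side less left-hand side; in the solvent model no structure is relaxed again: reactants and products stand as optimised in the gas phase; lower means more negative or less positive, and a lower member is named only where the two differ by more than 1.0 kcal/mol.

In the gas phase the 3-fluorophenyl member shows a reaction energy of 19.9 kcal/mol, the cyclopropyl member one of 24.7 kcal/mol: the 3-fluorophenyl member is lower in reaction energy by 4.8 kcal/mol.

In a conductor-like polarizable continuum model of toluene, 20.3 kcal/mol is computed as the reaction energy of the 3-fluorophenyl member, 25.0 kcal/mol as that of the cyclopropyl member; the 3-fluorophenyl member's reaction energy is the lower of the two, by 4.7 kcal/mol.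

The cyclopropyl member's reaction energy less the 3-fluorophenyl member's equals the energy of an exchange on paper, in which the cyclopropyl member's reaction runs forwards and the 3-fluorophenyl member's backwards.

As the medium changes, the 3-fluorophenyl member's reaction energy shifts by +0.4 kcal/mol, the cyclopropyl member's by +0.3 kcal/mol: the difference goes from +4.8 kcal/mol to +4.7 kcal/mol, a change of 0.1 kcal/mol.

For 202 pairs from 157 reactions of the class, a pair's difference changes by a median of 0.2 kcal/mol, against 0.6 kcal/mol for a reaction energy alone, both as sizes; in eight pairs out of ten the change is 0.4 kcal/mol or less; of 108 pairs with a lower member in the gas phase, that member is still the lower in the conductor-like model of toluene in 101, the other one in none, and the call is too close in 7; that count includes this pair.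

For a pair of the class that was not counted, take the difference as it stands in the gas phase and use that value in the conductor-like model of toluene: eight pairs out of ten stay within 0.4 kcal/mol; the lower member stays the lower in 101 of 108 pairs that can be ranked; the 0.2 kcal/mol of a difference compares with 0.6 kcal/mol for a reaction energy on its own: at least double; the counts compare one setting with the other and give no verdict on the continuum model.

This pair: a change of 0.1 kcal/mol in the difference, within the 0.4 kcal/mol that covers eight pairs in ten; in the gas phase as in the conductor-like model of toluene, the lower reaction energy belongs to the 3-fluorophenyl member.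

How often such an estimate holds was counted on some computed cases of the class; for further cases it may hold less often.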